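`C[CH2:8][C:9]Cl`

Chlorine sits on one reacting carbon, C9, and a methyl group on the other, C8, in the reaction `C[CH2:8][C:9]Cl>>C/[CH:8]=[CH:9]/Cl`. The step drawn here, read from left to right, is a 1,2-shift of hydrogen in a singlet carbene. The reactant `C[CH2:8][C:9]Cl` is a chain of three carbon atoms: a methyl group, then the methylene carbon C8, then the carbene carbon C9 at the end. C9 is drawn with two bonds, one to C8 and one to chlorine, and it carries no hydrogen. C8 is drawn with four bonds: to the methyl carbon, to C9, to the migrating hydrogen H8 and to a second hydrogen that the labels leave unnumbered. The chlorine and the methyl group are bystanders as drawn: neither the carbon-chlorine bond nor the bond from C8 to the methyl carbon stands among the bonds that change. Three bonds do change, all among C8, C9 and H8. The bond H8-C8 breaks. The bond H8-C9 forms, so H8 ends on the neighbouring carbon. C8-C9 rises to a double bond. No atom enters or leaves, so reactant and product are isomers, and both are drawn uncharged. In the product `C/[CH:8]=[CH:9]/Cl`, C9 bears chlorine and the former H8, C8 bears the methyl group and one hydrogen, and methyl and chlorine stand trans across the new double bond as drawn. The geometries come from B3LYP-D3(BJ)/def2-SVP; the barriers, electronic energies in the gas phase, count from the reactant at its lowest located minimum. At B3LYP/def2-SVP this step's barrier is 9.4 kcal/mol, at B3LYP-D3(BJ)/def2-SVP 10.0 kcal/mol: a move by +0.6 kcal/mol. Among the 117 steps of its class computed alike the median move is +0.3 kcal/mol; between 0.0 kcal/mol and +1.3 kcal/mol lie eight of ten: this step lies inside that span. A small median move, +0.3 kcal/mol: what counts on a next step of this class computed alike is the allowance, 1.0 kcal/mol around the barrier at B3LYP/def2-SVP with the median added: it held in eight of ten or more of these steps. For this step too the sum came within the allowance: 9.7 kcal/mol, 0.3 kcal/mol from its barrier at B3LYP-D3(BJ)/def2-SVP; with nothing added the two barriers lie 0.6 kcal/mol apart; this step is itself among the 117 steps counted.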